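I start from the groups around the reacting atoms in `C[N+:7](C)(C)[N-:1][C:4](=[O:3])[C:8]1(C(=O)C(F)(F)F)CC1>>C[N:7](C)C.O=C(C(F)(F)F)[C:8]1([N:1]=[C:4]=[O:3])CC1`. N7 carries three methyl groups and a formal positive charge, and its fourth bond runs to N1, which bears the formal negative charge. N1 has two bonds, one to N7 and one to the acyl carbon C4. C4 holds a double bond to O3 and a single bond to C8. C8 has no hydrogen: it is a member of a three-membered carbon ring, whose other two atoms are methylene groups, and it also bears a trifluoroacetyl group, a ketone carbonyl carrying a trifluoromethyl group. The reactant is one molecule, neutral overall, with its two formal charges on neighbouring nitrogens.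

As drawn, from left to right, this step is a Curtius-type rearrangement of an N-acyl aminimide, the carbon group passing from the acyl carbon to nitrogen as the tertiary amine leaves.

Two bonds break, N1-N7 and C8-C4, and one forms, C8-N1. The departing fragment is trimethylamine, `C[N:7](C)C`, in which N7 is neutral and keeps its three methyl groups. The other product, `[O:3]=[C:4]=[N:1][C:8]1(C(=O)C(F)(F)F)CC1`, is an isocyanate. In it N1 stands between C8 and C4, and C4-N1 rises to a double bond. C8 now bears N1 where it bore C4, and C4 bears two double bonds, one to N1 and one to O3. Neither product carries a formal charge.

Counted from the reactant at its lowest located minimum: electronic energies, gas phase, geometries from B3LYP-D3(BJ)/def2-SVP throughout. This step's barrier reads 37.5 kcal/mol at B3LYP/def2-SVP and 39.3 kcal/mol at B3LYP-D3(BJ)/def2-SVP, a move by +1.8 kcal/mol. In its class 33 steps are computed alike, median move +1.9 kcal/mol; eight of ten moves range from +1.3 kcal/mol to +2.1 kcal/mol: this step lies inside that span. For a next step computed alike expect the barrier at B3LYP-D3(BJ)/def2-SVP within 0.6 kcal/mol of its barrier at B3LYP/def2-SVP plus the class's median: among the steps counted the allowance covered eight of ten or more. Left as it stands, this step's 37.5 kcal/mol at B3LYP/def2-SVP lies 1.8 kcal/mol from its barrier at B3LYP-D3(BJ)/def2-SVP; the class's median added gives a sum of 39.4 kcal/mol, 0.1 kcal/mol away: within the allowance. This step belongs to the 33 steps counted.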